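Which bonds change in `CC(C)(C)[C:10]1=[C:8](C(F)(F)F)[O:7][C:4](=[O:3])[C:2]1=[O:5]>>CC(C)(C)[C:10]([C:8](C(F)(F)F)=[O:7])=[C:2]=[O:5].[C-:4]#[O+:3]`, and how high is the barrier for that step?

Two bonds have to break, O7-C4 and C4-C2, and no bond forms between atoms that are apart on the reactant side. Both breaking bonds end at C4, and that is worth a look at the drawing. The reactant is a five-membered ring, closed by C10, C8, O7, C4 and C2. C10 carries the tert-butyl group, C8 carries the trifluoromethyl group, and C4 and C2 are neighbouring carbonyl carbons, with O3 on C4 and O5 on C2. Take the two breaking bonds out and the ring opens: C4 leaves with O3 as carbon monoxide, and the remaining atoms stay as an open chain.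

Now go round the atoms one by one and see what the loss of those two bonds asks of each. C4 keeps O3 as its only partner, and C4-O3, a double bond as drawn, ends as the triple bond of carbon monoxide. O7 keeps C8 as its only partner, so O7-C8 rises to a double bond, and the carbon bearing the trifluoromethyl group is now a ketone carbonyl. C8 cannot hold two double bonds here, so C10-C8 drops to a single bond. C10 still has the tert-butyl group and C8, so C2-C10 rises to a double bond. C2 has parted from C4 and ends as the ketene carbon, with double bonds to C10 and O5. C2-O5 is drawn double on both sides. The product side therefore holds the ketene `CC(C)(C)[C:10](=[C:2]=[O:5])[C:8](=[O:7])C(F)(F)F`, with its ketone carbonyl on C10, and carbon monoxide `[C-]#[O+]`. All of this belongs to one step, and what remains is the height of its barrier.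

Energies are electronic, at B3LYP-D3(BJ)/def2-SVP; the barrier is counted from the minimum at the reactant end of the path; each number in a solvent rests on single points at the gas-phase geometries and is set against the gas phase; 0.5 kcal/mol or less counts as about the same. The calculation gives this step a barrier of 34.4 kcal/mol in the gas phase. For acetonitrile, the conductor-like model raises the barrier by 2.1 kcal/mol; SMD raises it by 3.1 kcal/mol. For toluene, the conductor-like model raises the barrier by 1.1 kcal/mol; SMD raises it by 1.9 kcal/mol. In the conductor-like model the barrier comes out 1.0 kcal/mol higher in acetonitrile than in toluene. The charges are IAO charges. The labelled atoms are the ring atoms C10, C8, O7, C4 and C2 and the carbonyl oxygens O3 and O5 as drawn, and the bonds that change at them are O7-C4 and C4-C2, which break, and O7-C8, C4-O3, C2-C10, C10-C8 and C2-O5, whose bond orders change. At the transition state the labelled atoms bear about as much charge, signs aside, as at the reactant end of the path. Of every 100 steps computed alike whose labelled atoms bear about as much charge, signs aside, at the transition state, acetonitrile in the conductor-like model lowers the barrier in 51, leaves it about the same in 33 and raises it in 16: this step is one of the 16 with the higher barrier; in SMD acetonitrile raises this step's barrier.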